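The reactant `Oc1[cH:3][cH:7][n:2][nH:4]1` is a five-membered ring of three carbons and two adjacent nitrogens. The hydroxyl group sits on the ring carbon that lies between C3 and N4. C3 carries the hydrogen H3 and is bonded to C7, which bears a hydrogen of its own and is joined to N2. N2 has no hydrogen, while its neighbour N4 has one. In the product `OC1=[C+:3][CH2:7][N-:2][NH:4]1` the ring is still closed and the hydroxyl group stands where it stood, but H3 has moved to the neighbouring carbon. The step is thus a shift of one hydrogen between adjacent ring atoms: C3-H3 breaks and C7-H3 forms. C7 ends as a methylene carbon with single bonds to its ring neighbours. C3 is left with two bonding partners and is drawn with a positive formal charge, and N2 is drawn with a negative one. The drawn product therefore has separated charges inside a ring that started neutral at every atom.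

The saddle point for this shift and the minima on both sides of it were optimised at B3LYP-D3(BJ)/def2-SVP in the gas phase; each other level enters as a single point on those structures. Two questions are open. How high is the barrier for moving H3 from C3 to C7? By how much does that number differ from one level to another?

A convention comes before any energy: what follows is electronic energy at B3LYP-D3(BJ)/def2-SVP in the gas phase wherever nothing else is named, with each barrier counted from the minimum at the reactant end of the path.

The shifts are taken in turn, beginning with the dispersion term alone. In the calculation, at B3LYP-D3(BJ)/def2-SVP, in electronic energy, the D3(BJ) dispersion term moves the barrier, counted from the minimum at the reactant end of the path, by 0.1 kcal/mol, which counts as about the same. The other change replaces this level as a whole, and going from B3LYP-D3(BJ)/def2-SVP to ωB97M-V/def2-TZVP//B3LYP-D3(BJ)/def2-SVP, in electronic energy in the gas phase, lowers the barrier, counted from the minimum at the reactant end of the path, by 1.1 kcal/mol.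

With the shifts stated, the barriers themselves can be set side by side for the hydrogen shift: the barrier in electronic energy above the minimum at the reactant end of the path in the gas phase, always with the saddle point and the minima on both sides as optimised at B3LYP-D3(BJ)/def2-SVP, comes to 82.9 kcal/mol at B3LYP-D3(BJ)/def2-SVP, 82.9 kcal/mol at B3LYP/def2-SVP and 81.8 kcal/mol at ωB97M-V/def2-TZVP.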